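In `CCOC[CH2:4][C:8](=O)[CH:7]=[N+:3]=[N-:6]>>CCOC[CH2:4][CH:7]=[C:8]=O.[N:3]#[N:6]`, the bond to be made is C4-C7, and the bonds to be broken are C4-C8 and C7-N3. The step drawn here, read from left to right, is a Wolff rearrangement. The reactant `CCOC[CH2:4][C:8](=O)[CH:7]=[N+:3]=[N-:6]` is an open-chain alpha-diazo ketone. Its backbone runs from an ethyl group through an ether oxygen to a methylene carbon, then to C4, a second methylene carbon, and on to the carbonyl carbon C8. C8 carries the carbonyl oxygen and is bonded to C4 on one side and to C7 on the other. C7 bears one hydrogen and is double-bonded to N3, which is in turn double-bonded to the terminal nitrogen N6. As drawn, N3 has a formal positive charge and N6 a formal negative charge, so the diazo unit is neutral overall. The ether oxygen lies outside the set of reacting atoms, one methylene carbon away from C4. In the step, C4-C8 breaks and C4-C7 forms, and C4 keeps its two hydrogens and its ethoxymethyl substituent. In the same step, C7-N3 breaks, and N3 and N6 leave as dinitrogen `[N:3]#[N:6]`, in which N3-N6 rises to a triple bond. C8-C7 rises to a double bond. The product `CCOC[CH2:4][CH:7]=[C:8]=O` is a ketene: C7 now bears C4, one hydrogen and the new double bond to C8, while C8 bears that double bond and a double bond to oxygen. On geometries from B3LYP-D3(BJ)/def2-SVP throughout: electronic energies in the gas phase, with barriers from the reactant at its lowest located minimum. +0.1 kcal/mol: by so much this step's barrier moves from B3LYP/def2-SVP, 44.2 kcal/mol, to B3LYP-D3(BJ)/def2-SVP, 44.3 kcal/mol. Its class, 101 steps computed alike, has a median of 0.0 kcal/mol for that change, with eight of ten from -0.7 kcal/mol to +0.8 kcal/mol: this step lies inside that span. Between B3LYP/def2-SVP and B3LYP-D3(BJ)/def2-SVP the class's median move is small, 0.0 kcal/mol: on a next step of this class computed alike it is the allowance that counts: 0.8 kcal/mol around the barrier at B3LYP/def2-SVP with the median added, as in eight of ten or more of these steps. For this step too the sum came within the allowance: 44.2 kcal/mol, 0.1 kcal/mol from its barrier at B3LYP-D3(BJ)/def2-SVP; with nothing added the two barriers lie 0.1 kcal/mol apart; this step is itself among the 101 steps counted. This step's barrier is better taken from ωB97M-V/def2-TZVP, which on the same geometries gives 32.9 kcal/mol.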